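Reading the groups at the reacting atoms off `[CH2:1]=[S+:5][O-:7].C1C[CH:4]=[CH:6]C1>>C1C[C@H:4]2[CH2:1][S:5][O:7][C@H:6]2C1`: C1 is a bare methylene end, carrying two hydrogens and bonded to S5. S5 sits in the middle of the three-atom unit, double-bonded to C1 and single-bonded to O7, and it has the formal plus charge. O7 is terminal and has the formal minus charge. S5 and O7 carry no other substituent, so all three heavy atoms of `C=[S+][O-]` are reacting atoms. The other partner, `[CH:6]1=[CH:4]CCC1`, is cyclopentene, a ring of five carbons as drawn, with its one double bond between C4 and C6. C4 and C6 each bear one hydrogen and have a ring methylene group next to them. Those two methylene groups are linked through a third one, which completes the ring. The alkene carries no heteroatom and no substituent outside the ring. The molecule is symmetric as drawn, so C4 and C6 differ only by their labels.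

As drawn, from left to right, this step is a 1,3-dipolar cycloaddition of a sulfine (a thiocarbonyl oxide) to an alkene.

Now the account of the bonds. Two bonds form: C1-C4 closes at the methylene end, and O7-C6 closes at the oxygen end. C1-S5 drops to a single bond, and C4-C6 drops to a single bond. S5-O7 is drawn as a single bond on both sides of the arrow. No bond breaks as drawn, so the two molecules simply join into one. The formal charges on S5 and O7 are gone in `C1C[C@H:4]2[CH2:1][S:5][O:7][C@H:6]2C1`, where S5 is a neutral sulfur between C1 and O7. This product is bicyclic: the new ring runs from C4 through C1, S5, O7 and C6 and back to C4, and it shares C4-C6 with the old carbocycle. C1 is now a ring methylene between C4 and S5. C4 and C6 each keep one hydrogen and are both drawn as stereocentres. At the saddle point the reacting atoms form a ring of five atoms, and the shape there is endo.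

How far a bond has come means the share that it has made of its change in Wiberg bond order between the path's two ends; energies are electronic, at B3LYP-D3(BJ)/def2-SVP, in the gas phase, counted from the complex of the two partners. This step's barrier is 14.2 kcal/mol and its reaction energy -41.7 kcal/mol. At the saddle point C1-C4 measures 2.19 Å (bond order 0.39) and O7-C6 measures 2.30 Å (bond order 0.27). 33%: so far, on the mean, the two forming bonds have come at the saddle point; over 299 steps of the class, computed alike, the median is 37%, and the middle eight tenths run from 33% to 39%: this step lies at the lower edge of that span, within a point of its end. These steps split at their median reaction energy, -30.6 kcal/mol: the more downhill half has its saddle points at a median of 36%, the other half at 38%: in this class the bonds have come less far at the saddle points of the more downhill steps; this step is of the more downhill half. Taken class by class, 87 classes computed alike: the classes' saddle points lie at a median of 27% in the third with the most downhill median reaction energies (-107.9 kcal/mol to -31.5 kcal/mol), 39% in the middle third, 51% in the third at the uphill end (-9.5 kcal/mol to +39.7 kcal/mol); this step's class, at -30.6 kcal/mol, belongs to the middle third; for related steps textbooks know this direction, the more downhill the earlier the saddle point, as the Hammond postulate. In this step's class the bonds have come within 4 points of the class's median in eight of ten or more of the steps: so much to allow for on a next step of the class; less far the more downhill that next step is. The def2-SVP basis is too small for the bonds of oxidised sulfur. This step's barrier is better taken from ωB97M-V/def2-TZVP, which on the same geometries gives 22.7 kcal/mol. On the same geometries ωB97M-V/def2-TZVP puts this step's reaction energy about 9 kcal/mol higher than B3LYP-D3(BJ)/def2-SVP does, which would make it about -33 kcal/mol. At ωB97M-V/def2-TZVP the median reaction energy for this step's class would be about -27 kcal/mol in place of -30.6 kcal/mol.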